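The forecaster had the drawn structures, the list of bonds that change and the setting, and it saw no number of the calculation. On the page stands this reaction: `FC(=C)[C@@]([C:4](=O)[O-:1])(CCCCN)N.c1(F)ccc([CH2:8][Br:7])cc1>>c1c(ccc(F)c1)[CH2:8][O:1][C:4]([C@](C(=C)F)(CCCCN)N)=O.[Br-:7]`. What happens here is a displacement of halide from an alkyl halide by a carboxylate. In the substrate the negative charge sits on O1, which is bonded to C4. In the fluorobenzyl bromide, Br7 sits on C8, the carbon joined to the ring. O1-C8 forms and C8-Br7 breaks.

The forecaster reasoned that O1 would attack C8 from the back and expel bromide in one concerted step. It pictured the anion resting against the neutral bromide beforehand, and it reasoned that this attraction would add to the barrier. It judged the carboxylate a fairly weak nucleophile. The fluorovinyl group should weaken it further. The forecaster expected the alpha amino group, and perhaps the aminobutyl chain, to keep contacts with the carboxylate, and it reasoned that giving these up would cost energy. The open benzylic carbon should help. The ring should ease the transition state by conjugating with C8. Bromide should be a good leaving group. The forecaster concluded that the barrier would lie above that of a strongly basic anion and below that of a neutral nucleophile. It reasoned that delocalization into the ring would give long partial bonds at the saddle point. It expected C8-Br7 to be stretched short of complete cleavage, and it expected O1-C8 to stay long beside a normal ester single bond.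

Now the calculation. The source of the energies and structures is OrbMol v2 (a neural network potential). Counting starts at the complex of the two partners, in gas-phase electronic energy, unless said otherwise. The computation gives a barrier of 12.9 kcal/mol, and the blind forecast of 15.0 kcal/mol for the barrier ended up 2.1 kcal/mol too high. The path was traced from a single starting conformer.

Next comes the look of the saddle point. GFN2-xTB provided charges and Wiberg bond orders. The atoms O1, C8 and Br7 make an angle O1-C8-Br7 of 168° in the transition structure. The reacting bonds show an O1-C8 bond order of 0.28 at the transition state and a C8-Br7 bond order of 0.50, and the carboxylate bond shows a C4-O1 bond order of 1.41. The substrate has given up charge at the saddle point, and the fluorobenzyl bromide has taken up charge at the saddle point.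

That leaves the two lengths. The bromine side shows C8-Br7 measuring 1.99 Å at the reactant end of the path. Beside it stands C8-Br7 at 2.47 Å at the transition state; the forecast of 2.38 Å for C8-Br7 turned out 0.09 Å too short. The ester link in the product has O1-C8 at 1.44 Å at the product end of the path. Its counterpart is O1-C8 at 2.07 Å at the saddle, and the guess of 2.02 Å for O1-C8 ended up 0.05 Å too short. The potential imitates ωB97M-V in def2-TZVPD.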